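Let's start with the bonds, and keep the step in front of you: `COC(=O)[N-:6]/[N+:4](C)=[N:7]/C.COC(=O)[CH:3]=[CH2:2]>>COC(=O)[N:6]1[N:4](C)[N:7](C)[C@H:3](C(=O)OC)[CH2:2]1`. Two bonds have to be made, N7-C3 and N6-C2. Two more change in the drawing: N7-N4 drops to a single bond, and C3-C2 drops to a single bond. Does anything break outright? Nothing does: every atom stays joined to the neighbours it starts with.

Which atoms are these? Take the left-hand partner. N4 is the central atom of a chain of three nitrogens, and it carries a methyl group and the formal positive charge. N6, on one side of it, carries a methoxycarbonyl group and the formal negative charge. N7, on the other side, carries a methyl group and shares the double bond with N4. Now take the alkene. C3 carries a methoxycarbonyl group as well, and C2 is the methylene end. Read the labels with care: N7 is the nitrogen that ends up on the substituted carbon C3, and N6 is the one that ends up on the methylene carbon C2. In the drawn product, N6, N4, N7, C3 and C2 make a ring of five atoms, the three nitrogens stand in a row, and the formal charges are gone.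

The step drawn here, read from left to right, is a 1,3-dipolar cycloaddition of an azimine to an alkene.

What is open? Where on the path does the transition state lie? How high is it? And do N7-C3 and N6-C2 change together or one after the other? Let's walk from the reactant end to the product end and see. You need two conventions for that walk. Barriers are counted from the complex of the two partners; unless something else is named they are given in electronic energy, in the gas phase, at B3LYP-D3(BJ)/def2-SVP. The transition state computed for this step is the exo one. Bond orders are Wiberg bond orders in the IAO basis and charges are IAO charges.

What do you watch? The gap between N7 and C3, the gap between N6 and C2, and the bond order across each. 26% into the stretch of the path in which the bonds change, the electronic energy at B3LYP-D3(BJ)/def2-SVP in the gas phase stands at 7.7 kcal/mol above the complex of the two partners; N7-C3 is 2.45 Å long (bond order 0.12), N6-C2 is 2.36 Å long (0.17).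

Now go on to the top of the profile. Where is it? The transition state comes at 51% of the stretch of the path in which the bonds change. And judged by the bonds? Judged by how far the bond changes have come, the transition state is central. How high is it? The saddle point carries a barrier of 11.8 kcal/mol in electronic energy above the complex of the two partners at B3LYP-D3(BJ)/def2-SVP in the gas phase. Beside it stands a barrier of 14.5 kcal/mol in electronic energy above the complex of the two partners at ωB97M-V/def2-TZVP//B3LYP-D3(BJ)/def2-SVP in the gas phase. How many stages does the path have? The path has a single stage.

Now the question of the two new bonds. Take each one and ask at what point of the stretch its change stands at the middle. N7-C3 reaches half of its change at 63% of the stretch of the path in which the bonds change. N6-C2 reaches half of its change at 54% of that stretch.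

Go on past the saddle point and look at the same two gaps and bond orders once more. 76% into the stretch of the path in which the bonds change, the electronic energy at B3LYP-D3(BJ)/def2-SVP in the gas phase stands at 2.7 kcal/mol above the complex of the two partners; N7-C3 is 1.96 Å long (bond order 0.64), N6-C2 is 1.67 Å long (0.80). At 76% of that stretch the path is not yet at its end: the energy there lies 25.7 kcal/mol above the minimum at the product end of the path. The step has a reaction energy of -23.0 kcal/mol in electronic energy between the minima at the two ends of the path at B3LYP-D3(BJ)/def2-SVP in the gas phase.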